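`C/[C:9](=[CH:2]/[CH:4]=[N:3]/C1CC1)[O:6][SiH:8](C)C>>C[C:9](/[CH:2]=[CH:4]\[N:3](C1CC1)[SiH:8](C)C)=[O:6]`

`CC/[N:3]=[CH:4]/[CH:2]=[C:9](/C)[O:6][SiH:8](C)C>>CC[N:3](/[CH:4]=[CH:2]\[C:9](C)=[O:6])[SiH:8](C)C`

As drawn, from left to right, either reaction is a 1,5-shift of a silyl group from oxygen to nitrogen.

The single change between the two structures is the group on N3: the cyclopropyl member carries a cyclopropyl ring there, bonded through one ring carbon, and the ethyl member carries an ethyl group, bonded through its methylene carbon. The rest of the drawing is the same in both. Each reactant is an open chain in which N3 is double-bonded to C4, C4 is single-bonded to C2, C2 is double-bonded to C9, and C9 bears a methyl group and O6. O6 holds a silicon atom, Si8, which also bears two methyl groups and one hydrogen. In both reactions the new bond N3-Si8 forms and O6-Si8 breaks. Along the chain, C4-C2 rises to a double bond, C9-O6 rises to a double bond, N3-C4 drops to a single bond and C2-C9 drops to a single bond. The changed group sits directly on N3, an atom that takes on a new bond. Each product is a methyl ketone, with O6 double-bonded to C9, and its N3 bears three groups: the cyclopropyl or ethyl group, Si8 and C4. Si8 keeps its two methyl groups and its hydrogen.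

Every barrier below is an electronic energy at B3LYP-D3(BJ)/def2-SVP; which barrier is the lower is said only for gaps over 1.0 kcal/mol; each structure is the one optimised in the gas phase, with the solvent model added by a single-point calculation; both members' barriers are counted from the reactant at its lowest located minimum. In the gas phase one finds a barrier of 5.7 kcal/mol for the cyclopropyl member and of 2.4 kcal/mol for the ethyl member: the two lie 3.3 kcal/mol apart, and the ethyl member has the lower barrier. For the cyclopropyl member the barrier in a conductor-like polarizable continuum model of toluene is 5.0 kcal/mol, for the ethyl member it is 1.6 kcal/mol; between the two lies a gap of 3.4 kcal/mol, the ethyl member being the lower. Between the gas phase and the conductor-like model of toluene the two barriers move by -0.7 kcal/mol (the cyclopropyl member) and -0.8 kcal/mol (the ethyl member); with its sign, as the ethyl member's barrier less the cyclopropyl member's, the gap reads -3.3 kcal/mol and then -3.4 kcal/mol: a move of 0.1 kcal/mol. Among 64 counted pairs that 57 reactions of the class form, a gap moves by 0.8 kcal/mol in the median where a barrier moves by 0.6 kcal/mol (sizes alone), and by 1.3 kcal/mol or less in eight pairs of ten; of the 38 pairs with a called gap in the gas phase the order is the same in the conductor-like model of toluene for 32, the other way round for none and too close to call for 6; the class's count takes in this pair too. Should a further pair of this class come up, the gap in the gas phase stands for the gap in the conductor-like model of toluene, give or take 1.3 kcal/mol in eight cases of ten; the barriers themselves move no further in this class: 0.6 kcal/mol in the median against 0.8 kcal/mol; the 1.3 kcal/mol comes from the spread of the gaps' moves and says nothing of the error of the continuum model. Here the gap moves by 0.1 kcal/mol, which is within the allowance of 1.3 kcal/mol; and the order stands: the lower barrier is the ethyl member's in the gas phase and in the conductor-like model of toluene.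

How often such an estimate holds was counted on some computed cases of the class; for further cases it may hold less often.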